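Look first at what the forecaster had in front of it, because you are about to stand in the same place. It had the structures, the bond that changes, the level, the medium and the questions. It had no number from the calculation: no energy, no length, no bond order. Here is the reaction as it was drawn: `CC[C:9](/[CH:8]=[N:7]/c1ccc(C#N)cc1)=[N+:3]=[N-:6]>>CC[c:9]1[cH:8][n:7](-c2ccc(C#N)cc2)[n:6][n:3]1`.

As drawn, from left to right, this step is a ring closure of an alpha-diazoimine to a 1,2,3-triazole.

Read the drawing with me. What do you see on the left? C9 carries an ethyl group and the diazo group, in which N3 is bonded to C9 and N6 is the terminal nitrogen. C8 is bonded to C9 and to N7, and N7 carries a benzene ring with a cyano group. What is new on the right? One bond is drawn as forming, N7-N6. The product has a five-membered ring holding three nitrogens.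

How would you reason from there? The forecaster pictured the terminal nitrogen N6 attacking N7 in a single move. It reasoned that nothing would break and that the open chain would simply reorganize into the ring. The forecaster thought the lone pair on N7 would already point toward the diazo end. The forecaster assumed that the rotation needed around C8-C9 would be cheap. The cyano-bearing ring should dull the donor ability of N7 and raise the barrier slightly. The ethyl group on C9 should enrich the diazo end and help. From these points the forecaster inferred a figure for the barrier.

Then came the shape of the saddle point. The forecaster expected the closure to release a great deal of energy, and that should place the transition state toward the reactant side in energy terms. It thought the change in geometry would be spread out along the path. The forecaster guessed a distance for N7-N6 lying between the open separation and the finished bond. The forecaster concluded that the transition state would be central.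

Now turn to the calculation. What follows is electronic energy at M06-2X/def2-TZVP on geometries from B3LYP-D3(BJ)/def2-SVP in the gas phase, with each barrier counted from the minimum at the reactant end of the path, wherever nothing else is named. At the top of the path you meet a saddle point with a single imaginary frequency of 163i cm-1. The path has a single stage.

How high is that top? The calculation finds a barrier that comes to 11.6 kcal/mol in electronic energy above the minimum at the reactant end of the path at M06-2X/def2-TZVP//B3LYP-D3(BJ)/def2-SVP in the gas phase. The blind forecast of 13.0 kcal/mol for the barrier in electronic energy above the minimum at the reactant end of the path at M06-2X/def2-TZVP//B3LYP-D3(BJ)/def2-SVP in the gas phase was 1.4 kcal/mol too high, which counts as a hit. Across the whole step, you then have a -21.2 kcal/mol reaction energy in electronic energy between the minima at the two ends of the path at M06-2X/def2-TZVP//B3LYP-D3(BJ)/def2-SVP in the gas phase.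

Next, how far apart are the two nitrogens at the top? The optimised structure has N7-N6 at 2.28 Å at the transition state. The forecast of 2.02 Å for N7-N6 was 0.26 Å too short. For scale, the closed ring has N7-N6 at 1.36 Å at the product end of the path.

A distance tells you only part of the story, so look at the bonding as well. Bond orders are Wiberg bond orders in the IAO basis and charges are IAO charges, at B3LYP-D3(BJ)/def2-SVP. What has the new bond achieved at the saddle point? You find a bond order of 0.30 for N7-N6 at the transition state, and N7-N6 has covered 20% of the way to its product bond order. And the rest of the chain? The computed structure has a bond order of 1.25 for C8-C9, a bond order of 1.60 for N7-C8 and a bond order of 2.24 for N3-N6. The blind forecast that the transition state would be central does not hold: the transition state is early.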